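`[N-:5]=[N+:1]=[O:2].CC(=O)[C:3]#[C:7][Si](C)(C)C`

The ring of atoms in which the bonds change runs N5, N1, O2, C7, C3 in the step `[N-:5]=[N+:1]=[O:2].CC(=O)[C:3]#[C:7][Si](C)(C)C>>CC(=O)[c:3]1[n:5][n:1][o:2][c:7]1[Si](C)(C)C`. The step drawn here, read from left to right, is a 1,3-dipolar cycloaddition of nitrous oxide to an alkyne.

The left side holds two molecules. Nitrous oxide, `[N-:5]=[N+:1]=[O:2]`, is an open chain of three atoms: N5 stands at one terminus with a formal negative charge, N1 stands in the middle with a formal positive charge, and O2 stands at the other terminus. The alkyne, `CC(=O)[C:3]#[C:7][Si](C)(C)C`, has C3 and C7 as the two carbons of its triple bond, with an acetyl group on C3 and a trimethylsilyl group on C7. The bond from C3 runs to the carbonyl carbon of the acetyl group, and the bond from C7 runs to silicon. The right side holds one molecule, `CC(=O)[c:3]1[n:5][n:1][o:2][c:7]1[Si](C)(C)C`, an oxadiazole with no formal charge on any atom. Two bonds form. O2-C7 joins the oxygen terminus of nitrous oxide to the carbon bearing silicon, and N5-C3 joins the nitrogen terminus to the carbon bearing the acetyl group. No connection between atoms is gone on the product side. O2-N1, drawn double in nitrous oxide, drops to a single bond. C7-C3, a triple bond in the alkyne, drops to a double bond and is a member of the ring in the product.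

Energies, geometries and harmonic frequencies alike come from B3LYP-D3(BJ)/def2-SVP, gas phase; both reaction energies are differences between the separate, relaxed molecules of the two sides, product side less reactant side; the class is one in which two molecules become one; 298.15 K, every species an ideal gas at 1 atm. This step's reaction energy: -46.9 kcal/mol in electronic energy, -30.3 kcal/mol in free energy; the correction is +16.6 kcal/mol. Two molecules end as one, so free motion has turned into vibration: the entropy term alone comes to +14.9 kcal/mol; zero-point energy and thermal enthalpy make up the other +1.7 kcal/mol of the correction. Whatever the class, over 22,021 computed steps in which two molecules become one, the largest with 28 non-hydrogen atoms, +18.1 kcal/mol is the median correction, and from +16.1 kcal/mol to +19.7 kcal/mol lie four in five; for a step whose class is not counted, that gives: electronic reaction energy plus 18.1 kcal/mol, margin 2.0 kcal/mol. That count is mostly of cycloadditions, though, and a whole class of any kind can lie outside its margin, often at about 15 kcal/mol. For the 56 steps counted in this class alone the correction has a median of +15.6 kcal/mol and spans +14.5 kcal/mol to +16.6 kcal/mol in four cases of five; this step's own correction lies at the upper end of that range. On a further step of the class the estimate of the reaction energy in free energy is its electronic reaction energy plus 15.6 kcal/mol, give or take 1.1 kcal/mol (how far that range reaches from its median); what the margin covers is the correction's spread, not the error of a reaction energy. Here the rule by the count of molecules yields -28.8 kcal/mol and the calculation -30.3 kcal/mol: a gap of 1.5 kcal/mol, inside that rule's margin of 2.0 kcal/mol. The class's rule, worked likewise: -46.9 kcal/mol plus 15.6 kcal/mol gives -31.3 kcal/mol, 1.0 kcal/mol from the computed -30.3 kcal/mol, inside the class's margin of 1.1 kcal/mol; of the two the class's rule lands nearer.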